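Take `CC(C)(C)[N:2]=[N+:9]=[N-:8].CN(C)[CH:6]=[CH2:3]>>CN(C)[C@@H:6]1[N:8]=[N:9][N:2](C(C)(C)C)[CH2:3]1` and name the bonds: N2-C3 and N8-C6 have to be made, and what has to be broken? As drawn, from left to right, this step is a 1,3-dipolar cycloaddition of an azide to an alkene. Let us read the two sides. On the left you have `CC(C)(C)[N:2]=[N+:9]=[N-:8]`, tert-butyl azide: a chain of three nitrogens, N2, N9 and N8, with the tert-butyl group on N2, a formal plus charge on N9 and a formal minus charge on N8. Beside it stands `[CH2:3]=[CH:6]N(C)C`, an alkene with a dimethylamino group on C6 and a methylene end at C3. What is on the right? One molecule, `CN(C)[C@H:6]1[CH2:3][N:2](C(C)(C)C)[N:9]=[N:8]1`, a five-membered ring that runs C6, N8, N9, N2, C3 and back to C6, with no formal charges. You see N2-C3 join the substituted end of the azide to the methylene end, and N8-C6 join the terminal nitrogen to the carbon with the dimethylamino group. And what is broken? No pair of atoms comes apart: C3-C6 drops to a single bond, and N2-N9 drops to a single bond. The one double bond of the ring stands between N8 and N9. C6 is a stereocentre in the product as drawn, with a hydrogen, the dimethylamino group, N8 and C3 around it. Each reaction energy is taken between the separate, relaxed molecules of the two sides; all energies are electronic energies in the gas phase; one set of geometries, optimised at B3LYP-D3(BJ)/def2-SVP, serves both levels. This step's reaction energy is -22.5 kcal/mol at M06-2X/def2-TZVP and -26.0 kcal/mol at ωB97M-V/def2-TZVP: the reaction energy shifts by -3.5 kcal/mol. Over 636 counted steps of this class, the shift has a median of -3.4 kcal/mol, eight of ten from -4.0 kcal/mol to -2.8 kcal/mol; among those counted, this step lies inside that span. Given a further step of the class, the class's rule gives its reaction energy at ωB97M-V/def2-TZVP as the one at M06-2X/def2-TZVP less 3.4 kcal/mol, usually to within 0.6 kcal/mol, that span's farthest reach from its median; the margin is on the shift between the two levels alone, not on how accurate either level is. For this step the rule yields -22.5 kcal/mol less 3.4 kcal/mol, that is -25.9 kcal/mol; the value computed at ωB97M-V/def2-TZVP is -26.0 kcal/mol; the difference, 0.1 kcal/mol, is inside the margin.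

How often such an estimate holds was counted on some computed cases of the class; for further cases it may hold less often.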